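Which way round does the nitrile imine `C#[N+][NH-]` add across the double bond of `C/C=C\CC#N`, and what separates the two orientations?

The labelled dipole is `[CH:2]#[N+:3][NH-:5]`. C2 at one end carries one hydrogen and is bound to the central N3, and N5 at the other end also carries one hydrogen. The formal charges stand on N3, positive, and on N5, negative. The labelled alkene is `C/[CH:7]=[CH:4]\CC#N`. C7 bears a methyl group, C4 bears a cyanomethyl group, and the two substituents stand cis across the C4-C7 double bond. The cyano group sits one carbon away from C4, so neither alkene carbon carries it directly.

The two ends of the dipole can meet the two alkene carbons in two ways. Path 2 is `[CH:2]#[N+:3][NH-:5].C/[CH:7]=[CH:4]\CC#N>>C[C@H:7]1[NH:5][N:3]=[CH:2][C@H:4]1CC#N`. Here C2-C4 forms and N5-C7 forms, which places the carbon bearing the cyanomethyl group beside C2 and the carbon bearing the methyl group beside N5. Path 1 is `[CH:2]#[N+:3][NH-:5].C/[CH:7]=[CH:4]\CC#N>>C[C@@H:7]1[CH:2]=[N:3][NH:5][C@@H:4]1CC#N`. Here C2-C7 forms and N5-C4 forms, which places the carbon bearing the methyl group beside C2 and the carbon bearing the cyanomethyl group beside N5. On each path C4-C7 drops to a single bond and a five-membered ring closes. In both products C2 and N3 are doubly bonded, and N5 keeps its hydrogen.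

The forecaster reasoned that the alkene was nearly symmetric and that any bias would be small. The forecaster reasoned that the cyano group would slightly lower the electron density at C4. The forecaster expected the larger lobe of the alkene's empty frontier orbital to sit on C7. The forecaster thought that C2 would engage that orbital most strongly and that N5 would take C4. The forecaster argued that a small penalty from the cyanomethyl group would fall on path 2. The forecaster expected that path 1 would have the lower barrier.

Unless something else is named, an energy here is an electronic energy at ωB97M-V/def2-TZVP on geometries from B3LYP-D3(BJ)/def2-SVP in the gas phase and a barrier is counted from the separated molecules. The blind forecast that path 1 would have the lower barrier does not hold: the barrier in electronic energy above the separated molecules at ωB97M-V/def2-TZVP//B3LYP-D3(BJ)/def2-SVP in the gas phase on path 2, 7.9 kcal/mol, and that on path 1, 7.2 kcal/mol, are about the same.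

The next question is what the two saddle points look like. On both paths the reacting atoms form a ring of five atoms at the transition state. The optimised structure on the route that joins C2 to C4 has 2.31 Å for C2-C4 and 2.37 Å for N5-C7 at the transition state of path 2. The route that joins C2 to C7 shows 2.23 Å for C2-C7 and 2.47 Å for N5-C4 at the transition state of path 1.

How far have these new bonds come? Bond orders are Wiberg bond orders in the IAO basis, at B3LYP-D3(BJ)/def2-SVP. C2-C4 stands at 27% of its change in bond order at the transition state of path 2, and N5-C7 stands at 25% of its change in bond order. At the transition state of path 2, C2-C4 and N5-C7 are about equally far along. Turning to the other route, C2-C7 stands at 29% of its change in bond order at the transition state of path 1, and N5-C4 stands at 23% of its change in bond order. The transition state is early in both paths.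

The functional used for the geometries offers a second view of the energies. It yields a barrier of 4.3 kcal/mol in electronic energy above the separated molecules at B3LYP-D3(BJ)/def2-SVP in the gas phase on path 2. Its counterpart is a barrier of 3.3 kcal/mol in electronic energy above the separated molecules at B3LYP-D3(BJ)/def2-SVP in the gas phase on path 1.

Now the two products. The reaction energy in electronic energy between the separate, relaxed molecules of the two sides at ωB97M-V/def2-TZVP//B3LYP-D3(BJ)/def2-SVP in the gas phase on path 2, -69.0 kcal/mol, and that on path 1, -69.1 kcal/mol, are about the same.

Finally, the answer to the question of orientation. Set side by side, the barrier in electronic energy above the separated molecules at ωB97M-V/def2-TZVP//B3LYP-D3(BJ)/def2-SVP in the gas phase of path 1 and that of path 2 lie 0.7 kcal/mol apart, which counts as about the same. In the calculation, path 1 and path 2 lie too close to name a winner.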